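`[H]/N=N\[C:3](=O)[CH2:4][CH2:2]C`

The ring of atoms in which the bonds change has four members at the saddle point, C2, C3, C4 and H2, and the reaction is drawn as `[H]/N=N\[C:3](=O)[CH2:4][CH2:2]C>>C[CH:2]=[CH2:4].[H]/N=N\[CH:3]=O`. In this step, as in every member of its class, a carbon-hydrogen bond forms, a carbon-carbon bond breaks, a carbon-hydrogen bond breaks and a carbon-carbon single bond becomes a double bond; the members are steps that start from one molecule, all from two public data sets and recomputed here. In the steps of one class the same bonds change and the same ones share an atom; the members have at most 10 non-hydrogen atoms. The starting molecule `[H]/N=N\[C:3](=O)[CH2:4][CH2:2]C` is an open chain. Its carbonyl carbon C3 carries a doubly bonded oxygen, and on one side it holds a nitrogen-nitrogen double bond whose far nitrogen bears a hydrogen. On the other side C3 is joined to C4, a methylene carbon with two hydrogens. C4 is joined to C2, a second methylene carbon, which bears two hydrogens, one of them H2, and the methyl group that ends the chain. C3 is the one reacting atom that bears oxygen and nitrogen; C2 and C4 bear hydrogen and carbon alone. The C2-H2 bond breaks and C3-H2 forms; C4-C3 breaks, and C4-C2 rises to a double bond. Two molecules come out of the one. The first is propene, `[CH2:4]=[CH:2]C`, where C4 bears two hydrogens at the end of the new double bond, and C2 bears one hydrogen and the methyl group. The second is `[H]/N=N\[CH:3]=O`, where C3 bears the former H2 in the place of C4. Both barriers count from the minimum at the reactant end of the path, at B3LYP-D3(BJ)/def2-SVP, with geometries and harmonic frequencies of that level, as an ideal gas at 298.15 K and 1 atm; in this class one molecule passes through the saddle point. A free energy of activation holds more than the electronic barrier: the changes in zero-point energy and thermal enthalpy, and the entropy change times minus the temperature. This step's barrier: 73.3 kcal/mol in electronic energy, 70.7 kcal/mol in free energy; the correction is -2.6 kcal/mol. 270 steps of the class are counted: their median correction is -3.1 kcal/mol, and four of five run from -6.1 kcal/mol to -2.0 kcal/mol; this step's correction lies inside that range. For a further step of the class: its electronic barrier less 3.1 kcal/mol, margin 3.0 kcal/mol: enough in at least four of five counted steps. Tried on this step: 73.3 kcal/mol with 3.1 kcal/mol taken off comes to 70.2 kcal/mol; the calculation gives 70.7 kcal/mol: 0.5 kcal/mol off, inside the margin.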